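The bonds to break in `N#Cc1cccc([C:3]2=[CH:1][CH2:4][S:9](=O)(=O)[CH2:7][CH:8]=[CH:5]2)c1>>N#Cc1cccc(/[C:3]([CH:1]=[CH2:4])=[CH:5]/[CH:8]=[CH2:7])c1.O=[S:9]=O` are C4-S9 and C7-S9, and no bond appears between atoms that were apart. The step drawn here, read from left to right, is a cheletropic loss of sulfur dioxide from a 2,7-dihydrothiepine 1,1-dioxide to a hexa-1,3,5-triene whose middle double bond is cis along the chain.

The left side is one molecule, `N#Cc1cccc([C:3]2=[CH:1][CH2:4][S:9](=O)(=O)[CH2:7][CH:8]=[CH:5]2)c1`, with a seven-membered ring of six carbons and one sulfur. In that ring S9 stands between the methylene carbons C4 and C7 and carries two oxygens, each drawn with a double bond. C4 is bonded to C1, and C7 is bonded to C8. The ring has two carbon-carbon double bonds, C1-C3 and C5-C8, and the single bond C3-C5 joins them. C3 bears a benzene ring, and the cyano group on that benzene ring stands meta to the link to C3. C1, C5 and C8 each carry one hydrogen, C4 and C7 each carry two, and C3 carries none.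

The right side is two molecules. One is `O=[S:9]=O`, made up of S9 and its two oxygens. S9 leaves both of its carbon partners, and the seven-membered ring is gone. The other is `[CH2:7]=[CH:8]/[CH:5]=[C:3](\[CH:1]=[CH2:4])c1cccc(C#N)c1`, an open chain that reads C4, C1, C3, C5, C8, C7, with the two carbons that lost sulfur as its methylene ends. Along this chain, C4-C1 rises to a double bond, C3-C5 rises to a double bond and C8-C7 rises to a double bond. C1-C3 drops to a single bond, and C5-C8 drops to a single bond. The benzene ring on C3 now stands on the middle double bond of the chain.

Electronic energies in the gas phase are used throughout; reaction energies are differences between the separate, relaxed molecules of the two sides; both levels are run on one set of geometries, from B3LYP-D3(BJ)/def2-SVP. From B3LYP/def2-SVP to B3LYP-D3(BJ)/def2-SVP this step's reaction energy goes from 4.3 kcal/mol to 13.1 kcal/mol: a shift of +8.8 kcal/mol. In this class, with 137 steps counted, the shift has its median at +8.9 kcal/mol; +8.4 kcal/mol to +9.9 kcal/mol holds eight of ten; this step, one of those counted, lies inside that span. For a further step in this class, add 8.9 kcal/mol to its reaction energy at B3LYP/def2-SVP to estimate the one at B3LYP-D3(BJ)/def2-SVP, give or take 1.0 kcal/mol, that span's farthest reach from its median; the margin tells how well the one level can stand in for the other in this class, not how accurate either is. Worked on this step, 4.3 kcal/mol plus 8.9 kcal/mol makes 13.2 kcal/mol; the calculation at B3LYP-D3(BJ)/def2-SVP has 13.1 kcal/mol; the difference, 0.1 kcal/mol, is inside the margin. This step's reaction energy is better taken from ωB97M-V/def2-TZVP, which on the same geometries gives +21.0 kcal/mol.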